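Here is the drawing. `C[C@H]1COC[C@H]1Nc1n[c:1](C)[c:8]([N+:11]([O-])=[O:10])[c:2](-[n:4]2[cH:3]cn[c:5]2[CH3:6])[n:9]1` I start at the far end, at the methyl group. It hangs on a five-membered ring with one oxygen. The next ring carbon carries an amine nitrogen. I follow that nitrogen to a six-membered ring with two ring nitrogens, N9 among them. I walk around it: C1 with its methyl group, then C8 with its nitro group, then C2. From C2 the bond runs to N4 of a five-membered imidazole ring. That is my moving part, N4-C2. What happens here is a biaryl-type turn through the plane. I list the neighbours. Around N4-C2, C3 bears a hydrogen, C5 bears a methyl group, N9 is bare and C8 bears a nitro group. I note one thing before going on. Both geometries and energies are those of a neural network potential, OrbMol v2.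

The forecaster looked first at the two sides of the bond and saw a methyl against a hydrogen on one ring, and a bare nitrogen against a nitro-bearing carbon on the other. At the start, the nitro group on C8 crowded the imidazole and the methyl on C5 added to the crowding, leaving the ring no way to lie flat. That nitro group was itself squeezed between the imidazole and the methyl on C1, and the forecaster took it to be strongly twisted already. The imidazole was then judged to turn well away from flat yet stop short of perpendicular, for N9 offered an open side and some conjugation between the electron-rich and electron-poor rings survived. For the flat form the forecaster paired the methyl with the lone pair of N9, at moderate cost, and set the small hydrogen on C3 against the nitro-bearing carbon. The nitro group was thought able to turn almost perpendicular, letting that hydrogen slip between its oxygens while the ring angles splayed open. Regained conjugation was counted against part of the strain, and the barrier was judged modest but clearly above that of an unhindered biaryl.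

I turn to the calculation. The potential approximates ωB97M-V with def2-TZVPD. I begin with the geometry. At the saddle point C5 faces N9 and C3 faces C8. The angle between the two ring planes is about 40° at the start, 1° in the transition structure and about 40° at the end. For the twist at the start the forecast stood at 65°, about 25° too wide. I keep walking through the numbers. N4-C2 is 1.40 Å at all three points. At the start the angle C3-N4-C2 is 126°, at the transition state 128°, at the end 126°. The torsion angle C5-N4-C2-C8 is -178° at the saddle. Now the contacts. Where C5 passes N9, the nearest approach is H6···N9 at 2.60 Å. Where C3 passes C8, H3···N11 closes to 2.25 Å at the transition state. I scan the rest of the frame. A turn about C8-N11 comes with the motion. Now I want the cost. The scale is gas-phase electronic energy, from the starting form, unless noted. I find a 3.9 kcal/mol barrier in electronic energy, with 4.3 kcal/mol as the free energy of activation at 298 K (low modes treated after Grimme) beside it. The path was traced from a single starting conformer. Now the verdict. The guess of 7.5 kcal/mol for the barrier in electronic energy lay 3.6 kcal/mol too high. I finish the ledger. The end lies at 0.0 kcal/mol in electronic energy against the start, which counts as level. In free energy at 298 K the end lies at 0.1 kcal/mol against the start. One limit stays on my page. Only this passage was computed, not the one that brings C5 past C8.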